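Read the drawn structures: `Fc1ccc(cc1)/[N:4]=[CH:11]/[C@H]1[C@@]2(C)[C@@H](C(C)(C)CCC2)C(=O)C=C1C.[OH:7][C:5]([C@H]1[N:8]([C:6]2CCCC[CH:10]=2)CCC1)=O>>[C@H]12[C@@](CCCC1(C)C)([C@H]([C@H:11]([C@H:10]1/[C:6](CCCC1)=[N+:8]1\CCC[C@H]1[C:5](=O)[O-:7])[NH:4]c1ccc(cc1)F)C(=CC2=O)C)C`. In the substrate, C11 is doubly bonded to N4, which bears a fluorophenyl ring, and C11 is attached to a ring carbon of the fused ketone skeleton. In the cyclohexanone proline enamine, C6 is doubly bonded to C10 within the carbocycle and singly bonded to N8, the ring nitrogen of the proline unit. The carboxylic acid group of that unit holds C5 and O7, and O7 carries H7.

Comparing the two sides, C11-C10 forms, N4-H7 forms and H7-O7 breaks. C6-C10 falls to a single bond, C11-N4 drops to a single bond, and N8-C6 becomes a double bond. In the product N8 bears a positive formal charge and O7 a negative one. In kind, the step is an addition of a proline enamine to an imine.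

What number does the word barrier stand for here? The energies below carry the setting: gas-phase electronic energy, with barriers counted from the isolated molecules, unless said otherwise. Geometries and energies were taken from the neural network potential OrbMol v2.

How high is the saddle point in that setting? For this step the calculation returns a 19.7 kcal/mol barrier above the separated molecules, in electronic energy. A single starting conformer lies behind the barrier.

What becomes of that number in another kind of energy? The treatment of low modes after Grimme gives each vibration an entropy between that of a harmonic oscillator and that of a free rotor, the closer to the rotor the softer the vibration, and it leaves zero-point energy and enthalpy harmonic. With that treatment the same saddle point comes to a 39.3 kcal/mol barrier above the separate molecules, in free energy (1 atm, 298 K, Grimme's treatment of low modes). Free energy instead of electronic energy raises the barrier from the isolated molecules by 19.6 kcal/mol.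

For two partners, is the barrier counted from the separate molecules, or from the pair once they have come together? The calculation also holds a 31.0 kcal/mol barrier above the complex of both partners, in electronic energy. From the complex of both partners the electronic barrier is 11.3 kcal/mol higher than from the isolated molecules. Beside it stands a 35.7 kcal/mol barrier above the partners' complex, in free energy.

Where does the step lead? It has a reaction energy that comes to 21.1 kcal/mol from start to end of the path (a count that starts at the reactant complex), in electronic energy. The potential aims to copy ωB97M-V/def2-TZVPD. To agree with DFT on like steps, the energy of the saddle point was lowered by three tenths of a kcal/mol.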